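`Cl[C:2]#[N+:7][O-:4].CS[C:1]1=[CH:9]C(=O)C=CC1=O`

I start with the ring where the bonds change: C2, N7, O4, C9 and C1, five atoms, in `Cl[C:2]#[N+:7][O-:4].CS[C:1]1=[CH:9]C(=O)C=CC1=O>>CS[C@@:1]12C(=O)C=CC(=O)[C@@H:9]1[O:4][N:7]=[C:2]2Cl`. As drawn, from left to right, this step is a 1,3-dipolar cycloaddition of a nitrile oxide to an alkene. Partner A is `[O-:4][N+:7]#[C:2]Cl`, which bears C2, O4 and N7, and partner B is `CS[C:1]1=[CH:9]C(=O)C=CC1=O`, which bears C1 and C9.

Now I read the drawing. C2 carries a chlorine and is triply bonded to N7. N7 is positive and bonded to O4, which is negative. Partner B is built on a six-membered carbon ring with two carbonyl groups. C1 and C9 share a double bond in that ring. C1 carries the methylthio group. C9 carries a hydrogen. Each of them sits next to a carbonyl carbon.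

Two bonds have to form: C2-C1 and O4-C9. C1-C9 drops to a single bond. C2-N7 is drawn triple on the left and double on the right. No bond breaks in the drawing. I commit to this reading before I touch any number.

My questions are set. Does the path stop at an intermediate? How long are the new bonds at the saddle point? How far has each come? How high is the climb?

The intermediate comes first. The path runs in one stage. Next, the geometry. The optimised structure has C2-C1 at 2.19 Å and O4-C9 at 2.24 Å at the transition state. It carries a single imaginary frequency of 396i cm-1. In the product I find C2-C1 measuring 1.52 Å at the product end of the path and O4-C9 measuring 1.45 Å.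

How far has each new bond come? By bond order is meant the Wiberg bond order in the IAO basis, by charge the IAO charge, at B3LYP-D3(BJ)/def2-SVP. The bond order of C2-C1 at the transition state, 0.29, and that of O4-C9, 0.24, are about the same. C2-C1 stands at 30% of its change in bond order at the transition state, and O4-C9 stands at 26% of its change in bond order. Among the bonds already in place, I read C2-N7 with a bond order of 2.01, C1-C9 with a bond order of 1.45 and O4-N7 with a bond order of 1.40. Where does that put this point between reactant and product? The saddle point is early.

Now the height. The level is PBE0-D3(BJ)/def2-TZVP//B3LYP-D3(BJ)/def2-SVP in the gas phase, the energies are given in electronic energy and a barrier is counted from the separated molecules, unless something else is named. For this step the calculation gives a barrier of 9.9 kcal/mol above the separated molecules, in electronic energy at PBE0-D3(BJ)/def2-TZVP//B3LYP-D3(BJ)/def2-SVP in the gas phase.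

What does it cost to bend each partner into shape, and what comes back from their contact? The 17.8 kcal/mol of electronic energy to distort partner A, the 6.5 kcal/mol of electronic energy to distort partner B and the electronic interaction energy of -18.2 kcal/mol between them add up to the barrier of 6.1 kcal/mol in electronic energy above the separated molecules at B3LYP-D3(BJ)/def2-SVP in the gas phase.

Which pair of frontier orbitals stands closer in energy? The gap from the HOMO of partner B to the LUMO of partner A at B3LYP-D3(BJ)/def2-SVP, 6.2 eV, is larger than the gap from the HOMO of partner A to the LUMO of partner B at B3LYP-D3(BJ)/def2-SVP, 3.7 eV.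

Where does the step end? Computed, it ends with a reaction energy of -38.7 kcal/mol between the separate, relaxed molecules of the two sides, in electronic energy at PBE0-D3(BJ)/def2-TZVP//B3LYP-D3(BJ)/def2-SVP in the gas phase.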